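In `CC/[CH:8]=[N+:3](/C)[O-:9].FC(F)C[C:5]#[CH:1]>>CC[C@@H:8]1[N:3](C)[O:9][CH:1]=[C:5]1CC(F)F`, C8 on the left carries an ethyl group and one hydrogen. It is double-bonded to N3, which bears a methyl group and a positive formal charge. O9 is bonded to N3 and carries the negative formal charge. In the other molecule, C1 is the terminal carbon with its hydrogen, while C5 bears a methylene group that leads on to a carbon with two fluorines.

As drawn, from left to right, this step is a 1,3-dipolar cycloaddition of a nitrone to an alkyne.

Which bonds must change? C8-C5 forms and O9-C1 forms, and these two new bonds close a ring of five atoms in the product: C8, N3, O9, C1 and C5. C8-N3 drops to a single bond. C5-C1 is drawn triple on the left and double on the right. The product carries no formal charges.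

Where does the path cross its saddle point? The saddle point and the minima on both sides were optimised at B3LYP-D3(BJ)/def2-SVP in gas phase, and at the saddle point the reacting atoms form a ring of five atoms. Three questions are open. How high is the barrier, what is the reaction energy, and how far do these two numbers differ from level to level?

Unless the sentence names something else, read every energy as electronic energy at B3LYP-D3(BJ)/def2-SVP in the gas phase and every barrier as measured from the separated molecules.

The calculation arrives at a barrier that comes to 8.3 kcal/mol in electronic energy above the separated molecules at B3LYP-D3(BJ)/def2-SVP in the gas phase. The step as a whole carries a -50.4 kcal/mol reaction energy in electronic energy between the separate, relaxed molecules of the two sides at B3LYP-D3(BJ)/def2-SVP in the gas phase.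

What does M06-2X/def2-TZVP give for this saddle point and for the two sides of the step?

Its single points yield a barrier that comes to 15.3 kcal/mol in electronic energy above the separated molecules at M06-2X/def2-TZVP//B3LYP-D3(BJ)/def2-SVP in the gas phase. For the whole step they yield a -46.9 kcal/mol reaction energy in electronic energy between the separate, relaxed molecules of the two sides at M06-2X/def2-TZVP//B3LYP-D3(BJ)/def2-SVP in the gas phase. Going from B3LYP-D3(BJ)/def2-SVP to M06-2X/def2-TZVP//B3LYP-D3(BJ)/def2-SVP, in electronic energy in the gas phase, raises the barrier, counted from the separated molecules, by 7.0 kcal/mol.

Two levels remain, and each is taken in the same way: barrier, reaction energy, shift. What does ωB97M-V/def2-TZVP give?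

Its single points come to a barrier that comes to 13.9 kcal/mol in electronic energy above the separated molecules at ωB97M-V/def2-TZVP//B3LYP-D3(BJ)/def2-SVP in the gas phase. The whole step comes to a -49.8 kcal/mol reaction energy in electronic energy between the separate, relaxed molecules of the two sides at ωB97M-V/def2-TZVP//B3LYP-D3(BJ)/def2-SVP in the gas phase. Going from B3LYP-D3(BJ)/def2-SVP to ωB97M-V/def2-TZVP//B3LYP-D3(BJ)/def2-SVP, in electronic energy in the gas phase, raises the barrier, counted from the separated molecules, by 5.6 kcal/mol.

And ωB97X-D/def2-TZVP, the last of the levels?

Here the calculation has a barrier that comes to 16.3 kcal/mol in electronic energy above the separated molecules at ωB97X-D/def2-TZVP//B3LYP-D3(BJ)/def2-SVP in the gas phase. The whole step stands at a -48.0 kcal/mol reaction energy in electronic energy between the separate, relaxed molecules of the two sides at ωB97X-D/def2-TZVP//B3LYP-D3(BJ)/def2-SVP in the gas phase. Going from B3LYP-D3(BJ)/def2-SVP to ωB97X-D/def2-TZVP//B3LYP-D3(BJ)/def2-SVP, in electronic energy in the gas phase, raises the barrier, counted from the separated molecules, by 8.0 kcal/mol.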